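`COc1cccc[n:1]1.C1CC1[CH2:3][Br:7]`

Notes to self: one step, many barriers. N1 is the ring nitrogen of `COc1ccccn1`, and the ring carbon next to it carries a methoxy group. C3 is the methylene carbon of `[Br:7][CH2:3]C1CC1`, bonded to Br7 at one end and to a cyclopropyl group at the other. The step as drawn is `COc1cccc[n:1]1.C1CC1[CH2:3][Br:7]>>COc1cccc[n+:1]1[CH2:3]C1CC1.[Br-:7]`. N1-C3 forms and C3-Br7 breaks. Two neutral molecules stand on the left, and a cation and a bromide anion stand on the right.

The step drawn here, read from left to right, is a Menshutkin-type alkylation of an azine at nitrogen by an alkyl halide.

From these structures the forecaster reasoned that the methoxy group next to N1 would stand in the way of the incoming C3 and raise the barrier. It thought bromide a good but unexceptional leaving group, and that this should push the barrier up as well. For the reaction energy the forecaster expected a favourable value because the solvent should stabilise the cationic product and leave the neutral reactants alone. The methoxy group next to the charged nitrogen should offset part of that gain.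

Over to the calculation, starting with the bookkeeping: energies are given in electronic energy at ωB97M-V/def2-TZVP//B3LYP-D3(BJ)/ma-def2-SVP (with p functions on hydrogen) in a conductor-like polarizable continuum model of acetonitrile, unless something else is named, and a barrier is counted from the separated molecules; the geometries were optimised in that medium too. How high is the climb? On that footing the calculation finds a barrier in electronic energy above the separated molecules at ωB97M-V/def2-TZVP//B3LYP-D3(BJ)/ma-def2-SVP (with p functions on hydrogen) in a conductor-like polarizable continuum model of acetonitrile that comes to 16.5 kcal/mol. As for the height of this climb, the blind forecast of 23.5 kcal/mol for the barrier in electronic energy above the separated molecules at ωB97M-V/def2-TZVP//B3LYP-D3(BJ)/ma-def2-SVP (with p functions on hydrogen) in a conductor-like polarizable continuum model of acetonitrile was 7.0 kcal/mol too high.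

Now keep the saddle point and change only the kind of energy. Next on the ladder stands a barrier in electronic energy with zero-point energy above the separated molecules at ωB97M-V/def2-TZVP//B3LYP-D3(BJ)/ma-def2-SVP (with p functions on hydrogen) in a conductor-like polarizable continuum model of acetonitrile that comes to 16.6 kcal/mol. Then comes a barrier in enthalpy above the separated molecules at ωB97M-V/def2-TZVP//B3LYP-D3(BJ)/ma-def2-SVP (with p functions on hydrogen) in a conductor-like polarizable continuum model of acetonitrile that comes to 17.1 kcal/mol. On the geometry's own level, going from electronic energy to electronic energy with zero-point energy at B3LYP-D3(BJ)/ma-def2-SVP (with p functions on hydrogen) in a conductor-like polarizable continuum model of acetonitrile moves the barrier, counted from the separated molecules, by 0.1 kcal/mol, which counts as about the same. In the same way, going from electronic energy to enthalpy at B3LYP-D3(BJ)/ma-def2-SVP (with p functions on hydrogen) in a conductor-like polarizable continuum model of acetonitrile moves the barrier, counted from the separated molecules, by 0.6 kcal/mol, which counts as about the same.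

The free energy of activation is the Gibbs energy of the saddle point minus that of the starting molecules, the quantity that enters a rate constant. The free-energy part of the ladder opens with a barrier in free energy (harmonic, 1 atm) above the separated molecules at ωB97M-V/def2-TZVP//B3LYP-D3(BJ)/ma-def2-SVP (with p functions on hydrogen) in a conductor-like polarizable continuum model of acetonitrile that comes to 27.0 kcal/mol. For the record, going from electronic energy to free energy (harmonic, 1 atm) at B3LYP-D3(BJ)/ma-def2-SVP (with p functions on hydrogen) in a conductor-like polarizable continuum model of acetonitrile raises the barrier, counted from the separated molecules, by 10.5 kcal/mol. Treating the low modes the other way leads to a barrier in free energy (low modes after Grimme, 1 atm) above the separated molecules at ωB97M-V/def2-TZVP//B3LYP-D3(BJ)/ma-def2-SVP (with p functions on hydrogen) in a conductor-like polarizable continuum model of acetonitrile that comes to 28.9 kcal/mol. The standard state comes next, with a barrier in free energy (harmonic, 1 M) above the separated molecules at ωB97M-V/def2-TZVP//B3LYP-D3(BJ)/ma-def2-SVP (with p functions on hydrogen) in a conductor-like polarizable continuum model of acetonitrile that comes to 25.1 kcal/mol. With both changes in place, the calculation arrives at a barrier in free energy (low modes after Grimme, 1 M) above the separated molecules at ωB97M-V/def2-TZVP//B3LYP-D3(BJ)/ma-def2-SVP (with p functions on hydrogen) in a conductor-like polarizable continuum model of acetonitrile that comes to 27.0 kcal/mol.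

Back to electronic energy, with the geometries held fixed and the functional and basis swapped. The barrier in electronic energy above the separated molecules in a conductor-like polarizable continuum model of acetonitrile, always with the saddle point and the minima on both sides as optimised at B3LYP-D3(BJ)/ma-def2-SVP (with p functions on hydrogen), comes to 10.3 kcal/mol at B3LYP-D3(BJ)/ma-def2-SVP (with p functions on hydrogen), 11.3 kcal/mol at B3LYP-D3(BJ)/def2-TZVP, 15.5 kcal/mol at PBE0-D3(BJ)/def2-TZVP, 16.5 kcal/mol at ωB97X-D/def2-TZVP and 16.5 kcal/mol at ωB97M-V/def2-TZVP.

The medium is the last thing to vary. Going from the gas phase to a conductor-like polarizable continuum model of dichloromethane at B3LYP-D3(BJ)/ma-def2-SVP (with p functions on hydrogen), both on the geometries optimised in a conductor-like polarizable continuum model of acetonitrile, in electronic energy, lowers the barrier, counted from the separated molecules, by 9.3 kcal/mol. For the medium of the geometry, going from the gas phase to a conductor-like polarizable continuum model of acetonitrile at B3LYP-D3(BJ)/ma-def2-SVP (with p functions on hydrogen), both on the geometries optimised in a conductor-like polarizable continuum model of acetonitrile, in electronic energy, lowers the barrier, counted from the separated molecules, by 10.5 kcal/mol. And for the third medium, going from the gas phase to a conductor-like polarizable continuum model of water at B3LYP-D3(BJ)/ma-def2-SVP (with p functions on hydrogen), both on the geometries optimised in a conductor-like polarizable continuum model of acetonitrile, in electronic energy, lowers the barrier, counted from the separated molecules, by 10.8 kcal/mol.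

Where does the step lead? The path has a -20.0 kcal/mol reaction energy in electronic energy between the minima at the two ends of the path at B3LYP-D3(BJ)/ma-def2-SVP (with p functions on hydrogen) in a conductor-like polarizable continuum model of acetonitrile. The same two minima have a -17.0 kcal/mol reaction energy in electronic energy between the minima at the two ends of the path at ωB97M-V/def2-TZVP//B3LYP-D3(BJ)/ma-def2-SVP (with p functions on hydrogen) in a conductor-like polarizable continuum model of acetonitrile. The separated species have a -15.2 kcal/mol reaction energy in electronic energy between the separate, relaxed molecules of the two sides at ωB97M-V/def2-TZVP//B3LYP-D3(BJ)/ma-def2-SVP (with p functions on hydrogen) in a conductor-like polarizable continuum model of acetonitrile. On the energy of the whole step, the blind forecast of -4.0 kcal/mol for the reaction energy in electronic energy between the separate, relaxed molecules of the two sides at ωB97M-V/def2-TZVP//B3LYP-D3(BJ)/ma-def2-SVP (with p functions on hydrogen) in a conductor-like polarizable continuum model of acetonitrile was 11.2 kcal/mol too high.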